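`C/[CH:3]=[C:5](\N)[C:1](O)=[O:2]`

The bonds that have to change are C3-O2, C5-C3, C1-C5 and C1-O2, in the reaction `C/[CH:3]=[C:5](\N)[C:1](O)=[O:2]>>C[CH:3]1[O:2][C:1](O)=[C:5]1N`. A class here gathers steps in which the same bonds change; in this step a carbon-oxygen bond forms, a carbon-carbon single bond becomes a double bond, a carbon-carbon double bond becomes a single bond and a carbon-oxygen double bond becomes a single bond; its fellow members are steps that start from one molecule, from a public data set, recomputed here. The sorting looks at the changing bonds and at which of them share an atom, at nothing beyond in the molecule; the members hold up to 9 non-hydrogen atoms. The reactant, `C/[CH:3]=[C:5](\N)[C:1](O)=[O:2]`, is a carboxylic acid of four carbons with a carbon-carbon double bond between C3 and C5. C3 is the alkene carbon that carries the methyl group and one hydrogen. C5 carries the amino group and is bonded to the acid carbon C1, which bears the hydroxyl group and the carbonyl oxygen O2. As drawn, the methyl and amino groups stand on the same side of that double bond. C3-O2 forms between the alkene carbon and the carbonyl oxygen, two atoms with no bond between them in the reactant. C5-C3 drops to a single bond, C1-C5 rises to a double bond, and C1-O2 drops to a single bond. The product, `C[CH:3]1[O:2][C:1](O)=[C:5]1N`, holds a new four-membered ring of one oxygen and three carbons. In it C3 bears the methyl group, one hydrogen and the ring oxygen O2, while C1 and C5 are the two ends of the ring double bond, C1 with the hydroxyl group and C5 with the amino group. Geometries from B3LYP-D3(BJ)/def2-SVP; on them electronic energies in the gas phase, barriers from the minimum at the reactant end of the path. From M06-2X/def2-TZVP to ωB97M-V/def2-TZVP this step's barrier goes from 64.6 kcal/mol to 62.2 kcal/mol: by -2.4 kcal/mol. The 123 steps of its class computed alike show -2.5 kcal/mol in the median for that change, eight of ten between -3.0 kcal/mol and -2.0 kcal/mol: this step lies inside that span. The barrier at ωB97M-V/def2-TZVP of a next step computed alike is estimated by its barrier at M06-2X/def2-TZVP with the class's median added, give or take 0.5 kcal/mol: eight of ten or more of the counted steps lay inside. Taken as it is, this step's barrier at M06-2X/def2-TZVP misses the one at ωB97M-V/def2-TZVP by 2.4 kcal/mol; with the median added it reads 62.1 kcal/mol and misses by 0.1 kcal/mol: within the allowance. This step is itself among the 123 steps counted.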